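`Br[C:5]#[CH:4].Br[B:8](Br)[Br:3]`

Bonds to make: C5-B8 and C4-Br3; bond to break: B8-Br3; all in `Br[C:5]#[CH:4].Br[B:8](Br)[Br:3]>>Br/[C:5](=[CH:4]/[Br:3])[B:8](Br)Br`.

The step drawn here, read from left to right, is a haloboration of an alkyne, boron and the halogen adding to one side over four centres.

Left side, two molecules. One is bromoethyne, `[CH:4]#[C:5]Br`, a terminal alkyne with a bromine on C5 and a hydrogen on C4. The other is boron tribromide, `Br[B:8](Br)[Br:3]`, in which Br3 is one of the three bromines on B8. Right side, one molecule: `[Br:3]/[CH:4]=[C:5](/Br)[B:8](Br)Br`, an alkene with boron attached. Br3 starts on boron and ends on C4, the carbon that carries the hydrogen. Boron goes to C5, the carbon that carries the alkyne's bromine, so C5 holds a bromine and B8 on the same carbon. Each alkene carbon now has one bromine. The link C5-C4 is drawn triple on the left and double on the right. Each of these two carbons has two neighbours on the left and three on the right. B8 has three neighbours on both sides as drawn, with C5 in the place of Br3. Across the drawn double bond, Br3 and B8 are cis, and the two carbon-bound bromines are trans.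

Both reaction energies are differences between the separate, relaxed molecules of the two sides, product side less reactant side; the class is one in which two molecules become one; energies, geometries and harmonic frequencies alike come from B3LYP-D3(BJ)/def2-SVP, gas phase; free energies are for ideal gases at 298.15 K, each species at 1 atm.

The electronic reaction energy of this step, -30.5 kcal/mol, becomes -19.4 kcal/mol in free energy: the correction amounts to +11.1 kcal/mol.

The entropy term alone comes to +9.3 kcal/mol: the product is one molecule where two moved and turned freely, and that motion is now vibration; zero-point energy and thermal enthalpy make up the other +1.8 kcal/mol of the correction.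

Over 22,021 computed steps of every class in which two molecules become one (up to 28 non-hydrogen atoms), +18.1 kcal/mol is the median correction, and from +16.1 kcal/mol to +19.7 kcal/mol lie four in five; a step of an unknown class can go by this: add 18.1 kcal/mol to its electronic reaction energy, give or take 2.0 kcal/mol. That count is mostly of cycloadditions, though, and a whole class of any kind can lie outside its margin, often at about 15 kcal/mol.

Among 62 counted steps of this class the median correction is +13.7 kcal/mol; +12.6 kcal/mol to +14.6 kcal/mol holds four in five; the step told here stands under that range.

For a further step of the class: add 13.7 kcal/mol to its electronic reaction energy to obtain the one in free energy; margin 1.1 kcal/mol (how far that range reaches from its median); a margin here is on the correction alone, not on the reaction energy's own accuracy.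

Here the rule by the count of molecules yields -12.4 kcal/mol and the calculation -19.4 kcal/mol: a gap of 7.0 kcal/mol, outside that rule's margin of 2.0 kcal/mol.

With the class's median instead, -30.5 kcal/mol plus 13.7 kcal/mol makes -16.8 kcal/mol, 2.6 kcal/mol away from the computed -19.4 kcal/mol, outside the class's margin of 1.1 kcal/mol; here the class's rule comes nearer.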